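`C[CH2:1][OH:4].CCC[CH:2]=[O:5]`

Notes to self on this hydrogen swap. On the left, C1 carries a methyl group, the hydroxyl oxygen O4 with its H4, and the hydrogen H1. C2 carries a propyl chain and a double bond to O5, so the other partner is an aldehyde. The reaction as drawn:

`C[CH2:1][OH:4].CCC[CH:2]=[O:5]>>C[CH:1]=[O:4].CCC[CH2:2][OH:5]`

The step drawn here, read from left to right, is an uncatalysed transfer of two hydrogens from an alcohol to a carbonyl group.

Reading the drawing: H1-C1 and O4-H4 break, while H1-C2 and H4-O5 form. C1-O4 rises to a double bond and C2-O5 drops to a single bond.

The forecaster reasoned that H1 would have to leave C1 as a hydride and attack a neutral carbonyl carbon with no metal or acid to polarize it. It reasoned that considerable bond breaking should come before the stabilizing bond making and that the barrier should carry that cost.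

The forecaster reasoned that one alcohol and one aldehyde would simply be traded for another pair of the same type. The forecaster argued that a longer alkyl chain would stabilize a carbonyl group a little more than a short one. It concluded that the balance should tip slightly against the products.

Now for energies: the level is ωB97M-V/def2-TZVP//B3LYP-D3(BJ)/def2-SVP in the gas phase, the energies are given in electronic energy and a barrier is counted from the separated molecules, unless something else is named. The calculation starts with a barrier that comes to 28.8 kcal/mol above the separated molecules, in electronic energy at ωB97M-V/def2-TZVP//B3LYP-D3(BJ)/def2-SVP in the gas phase.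

The blind forecast of 40.0 kcal/mol for the barrier in electronic energy above the separated molecules at ωB97M-V/def2-TZVP//B3LYP-D3(BJ)/def2-SVP in the gas phase was 11.2 kcal/mol too high.

Zero-point energy is the vibrational energy that a molecule keeps even in its lowest vibrational state.

With that term included, the saddle point comes out with a barrier that comes to 26.2 kcal/mol above the separated molecules, in electronic energy with zero-point energy at ωB97M-V/def2-TZVP//B3LYP-D3(BJ)/def2-SVP in the gas phase. The next rung, enthalpy, brings a barrier that comes to 25.3 kcal/mol above the separated molecules, in enthalpy at ωB97M-V/def2-TZVP//B3LYP-D3(BJ)/def2-SVP in the gas phase. Moving on to free energy, the calculation arrives at a barrier that comes to 38.1 kcal/mol above the separated molecules, in free energy (harmonic, 1 atm) at ωB97M-V/def2-TZVP//B3LYP-D3(BJ)/def2-SVP in the gas phase. Giving the low modes their own treatment yields a barrier that comes to 38.7 kcal/mol above the separated molecules, in free energy (low modes after Grimme, 1 atm) at ωB97M-V/def2-TZVP//B3LYP-D3(BJ)/def2-SVP in the gas phase. Back with the harmonic treatment, the switch of standard state leaves a barrier that comes to 36.2 kcal/mol above the separated molecules, in free energy (harmonic, 1 M) at ωB97M-V/def2-TZVP//B3LYP-D3(BJ)/def2-SVP in the gas phase. The same switch for the low-mode treatment leaves a barrier that comes to 36.8 kcal/mol above the separated molecules, in free energy (low modes after Grimme, 1 M) at ωB97M-V/def2-TZVP//B3LYP-D3(BJ)/def2-SVP in the gas phase.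

That leaves where the step leads. The step has a reaction energy that comes to 0.1 kcal/mol between the minima at the two ends of the path, in electronic energy at ωB97M-V/def2-TZVP//B3LYP-D3(BJ)/def2-SVP in the gas phase. The calculation also has a reaction energy that comes to 1.0 kcal/mol between the minima at the two ends of the path, in electronic energy at B3LYP-D3(BJ)/def2-SVP in the gas phase. The two sides show a reaction energy that comes to 0.3 kcal/mol between the separate, relaxed molecules of the two sides, in electronic energy at ωB97M-V/def2-TZVP//B3LYP-D3(BJ)/def2-SVP in the gas phase.

The blind forecast of 1.0 kcal/mol for the reaction energy in electronic energy between the separate, relaxed molecules of the two sides at ωB97M-V/def2-TZVP//B3LYP-D3(BJ)/def2-SVP in the gas phase was 0.7 kcal/mol too high, which counts as a hit.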